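The bonds to be made in `[CH:3]#[N+:6][CH2-:7].C1COC(C[C:4]#[CH:5])O1>>C1COC(C[C:4]2=[CH:5][CH2:7][N:6]=[CH:3]2)O1` are C3-C4 and C7-C5, and none is to be broken. The step drawn here, read from left to right, is a 1,3-dipolar cycloaddition of a nitrile ylide to an alkyne. The nitrile ylide is a chain of three heavy atoms: C3 bears one hydrogen and is triply bonded to N6, which carries the formal positive charge, and N6 is singly bonded to C7, a methylene end with the formal negative charge. The alkyne is terminal. C5 bears one hydrogen, C4-C5 is drawn as a triple bond, and C4 carries a methylene link to the carbon between the two oxygens of a dioxolane ring, a five-membered cyclic acetal. The product holds a new five-membered ring of C3, C4, C5, C7 and N6, with both formal charges gone. In that ring C4-C5 is a double bond, and the carbon-nitrogen triple bond of the ylide is a double bond as well. C3 and C5 each bear one hydrogen, C7 bears two, and C4 bears the methylene link to the acetal. Both barriers count from the separated molecules, at B3LYP-D3(BJ)/def2-SVP in the gas phase, with geometries and harmonic frequencies of that level; in this class two molecules meet at the saddle point. Zero-point energy is what a molecule's vibrations keep at absolute zero; a barrier takes in its change from starting point to saddle point. +0.8 kcal/mol: that is the correction of this step, whose barrier is 7.8 kcal/mol in electronic energy and 8.6 kcal/mol with zero-point energy. 167 of this class's steps give a median correction of +0.9 kcal/mol; their middle four fifths span +0.5 kcal/mol to +1.2 kcal/mol; the step told here lies inside that range. With 0.9 kcal/mol added, the electronic barrier met the barrier with zero-point energy within 0.4 kcal/mol in at least four of five counted steps; the same serves for a further step of the class. The rule's answer for this step is 8.7 kcal/mol, the calculated barrier 8.6 kcal/mol; they part by 0.1 kcal/mol: inside the margin.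

How often such an estimate holds was counted on some computed cases of the class; for further cases it may hold less often.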